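`C1COC([C@H:1]2[CH:4]=[N:5][CH2:8]2)O1`

The reactant holds two rings, joined by a single bond: a four-membered ring with one nitrogen and one carbon-nitrogen double bond, and a five-membered ring with two oxygens.

Now the reacting atoms. C1 is a stereocentre, and it carries the oxygen ring, attached through the carbon that stands between the two oxygens. Next to C1 is C4, which bears one hydrogen and is doubly bonded to N5. C8 is a methylene group between N5 and C1, and it bears no other substituent.

What happens to these four atoms? The reaction as drawn is `C1COC([C@H:1]2[CH:4]=[N:5][CH2:8]2)O1>>C1COC(/[CH:1]=[CH:4]\[N:5]=[CH2:8])O1`. C1-C8 breaks. C1-C4 rises to a double bond, N5-C8 rises to a double bond, and C4-N5 drops to a single bond. The product has an open chain in place of the nitrogen ring, running from the oxygen ring through C1, C4 and N5 to C8.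

The step drawn here, read from left to right, is a four-electron ring opening of a 1-azetine.

How high is the barrier of this step, from where is it counted, and how does the number move from one level of theory to another?

Unless something else is named, an energy here is an electronic energy at ωB97M-V/def2-TZVP on geometries from B3LYP-D3(BJ)/def2-SVP in the gas phase, and a barrier is counted from the reactant at its lowest located minimum. The ring opening has a barrier in electronic energy above the reactant at its lowest located minimum at ωB97M-V/def2-TZVP//B3LYP-D3(BJ)/def2-SVP in the gas phase that comes to 37.5 kcal/mol.

Can the count begin somewhere else? The path has a minimum at its reactant end, and that minimum is a starting point of its own. Counted from there, the step has a barrier in electronic energy above the minimum at the reactant end of the path at ωB97M-V/def2-TZVP//B3LYP-D3(BJ)/def2-SVP in the gas phase that comes to 37.7 kcal/mol.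

What do other levels give for the same saddle point? On the geometries optimised at B3LYP-D3(BJ)/def2-SVP, the saddle point's and those of the minima on both sides, the barrier in electronic energy above the reactant at its lowest located minimum in the gas phase comes to 35.5 kcal/mol at B3LYP-D3(BJ)/def2-SVP, 35.2 kcal/mol at B3LYP-D3(BJ)/6-31G(d), 38.8 kcal/mol at M06-2X/6-31G(d) and 37.5 kcal/mol at ωB97M-V/def2-TZVP.

How far does each of them stand from the level of the geometries themselves? Set against B3LYP-D3(BJ)/def2-SVP, B3LYP-D3(BJ)/6-31G(d)//B3LYP-D3(BJ)/def2-SVP moves the barrier, counted from the reactant at its lowest located minimum, by 0.3 kcal/mol, which counts as about the same, both in electronic energy in the gas phase. Set against B3LYP-D3(BJ)/def2-SVP, M06-2X/6-31G(d)//B3LYP-D3(BJ)/def2-SVP raises the barrier, counted from the reactant at its lowest located minimum, by 3.3 kcal/mol, both in electronic energy in the gas phase.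

Where does the step lead? The ring opening has a reaction energy in electronic energy between the minima at the two ends of the path at ωB97M-V/def2-TZVP//B3LYP-D3(BJ)/def2-SVP in the gas phase that comes to -1.2 kcal/mol. The calculation also has a reaction energy in electronic energy between the minima at the two ends of the path at B3LYP-D3(BJ)/def2-SVP in the gas phase that comes to -5.8 kcal/mol.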